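The question is what barrier and what reaction energy each of six levels of theory gives for the step `CCC[C:2]#[N+:8][S-:3].C[C:9](C)=[N:7]C(F)(F)F>>CCC[C:2]1=[N:8][S:3][N:7](C(F)(F)F)[C:9]1(C)C`.

C2-C9 and S3-N7 have to form. C2-N8 is drawn triple on the left and double on the right, and C9-N7 drops to a single bond. On the left, N8 carries the formal positive charge and S3 the formal negative one. The product holds a five-membered ring of one sulfur, two nitrogens and two carbons. In it the propyl chain stands on C2, the two methyl groups on C9 and the trifluoromethyl group on N7. The step drawn here, read from left to right, is a 1,3-dipolar cycloaddition of a nitrile sulfide to an imine. This way round is one of two ways in which these two partners could add; calculation alone does not settle which way such partners take in an experiment.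

The saddle point and the minima on both sides were optimised at B3LYP-D3(BJ)/def2-SVP in the gas phase. Every other level is a single point on those structures. How high is the barrier at the level of the optimisation, and what does each other level give? Unless something else is named, an energy here is an electronic energy at B3LYP-D3(BJ)/def2-SVP in the gas phase and a barrier is counted from the separated molecules. The calculation gives an 11.6 kcal/mol barrier at B3LYP-D3(BJ)/def2-SVP in the gas phase, in electronic energy, above the separated molecules. For the whole step the figure is a -24.4 kcal/mol reaction energy at B3LYP-D3(BJ)/def2-SVP in the gas phase, in electronic energy, between the separate, relaxed molecules of the two sides.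

The next level keeps the functional of the optimisation and changes the basis set. That single point yields a 13.1 kcal/mol barrier at B3LYP-D3(BJ)/6-31G(d)//B3LYP-D3(BJ)/def2-SVP in the gas phase, in electronic energy, above the separated molecules. Beside it stands a -22.8 kcal/mol reaction energy at B3LYP-D3(BJ)/6-31G(d)//B3LYP-D3(BJ)/def2-SVP in the gas phase, in electronic energy, between the separate, relaxed molecules of the two sides. In electronic energy in the gas phase, the change from B3LYP-D3(BJ)/def2-SVP to B3LYP-D3(BJ)/6-31G(d)//B3LYP-D3(BJ)/def2-SVP raises the barrier, counted from the separated molecules, by 1.5 kcal/mol.

With that basis set kept, a second functional comes in. Here the calculation arrives at a 17.0 kcal/mol barrier at M06-2X/6-31G(d)//B3LYP-D3(BJ)/def2-SVP in the gas phase, in electronic energy, above the separated molecules. The step as a whole comes to a -28.8 kcal/mol reaction energy at M06-2X/6-31G(d)//B3LYP-D3(BJ)/def2-SVP in the gas phase, in electronic energy, between the separate, relaxed molecules of the two sides. In electronic energy in the gas phase, the change from B3LYP-D3(BJ)/def2-SVP to M06-2X/6-31G(d)//B3LYP-D3(BJ)/def2-SVP raises the barrier, counted from the separated molecules, by 5.4 kcal/mol.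

The next two levels share a third functional, taken with the basis set of the optimisation and then with another one. The former has an 11.0 kcal/mol barrier at PBE0-D3(BJ)/def2-SVP//B3LYP-D3(BJ)/def2-SVP in the gas phase, in electronic energy, above the separated molecules. Its figure for the whole step is a -32.3 kcal/mol reaction energy at PBE0-D3(BJ)/def2-SVP//B3LYP-D3(BJ)/def2-SVP in the gas phase, in electronic energy, between the separate, relaxed molecules of the two sides. In electronic energy in the gas phase, the change from B3LYP-D3(BJ)/def2-SVP to PBE0-D3(BJ)/def2-SVP//B3LYP-D3(BJ)/def2-SVP moves the barrier, counted from the separated molecules, by 0.6 kcal/mol: the two values count as about the same. The latter has a 14.7 kcal/mol barrier at PBE0-D3(BJ)/def2-TZVP//B3LYP-D3(BJ)/def2-SVP in the gas phase, in electronic energy, above the separated molecules. Its figure for the whole step is a -29.6 kcal/mol reaction energy at PBE0-D3(BJ)/def2-TZVP//B3LYP-D3(BJ)/def2-SVP in the gas phase, in electronic energy, between the separate, relaxed molecules of the two sides. In electronic energy in the gas phase, the change from B3LYP-D3(BJ)/def2-SVP to PBE0-D3(BJ)/def2-TZVP//B3LYP-D3(BJ)/def2-SVP raises the barrier, counted from the separated molecules, by 3.1 kcal/mol.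

The last level brings in a fourth functional, on the basis set of the level just before it. This single point yields a 17.7 kcal/mol barrier at ωB97M-V/def2-TZVP//B3LYP-D3(BJ)/def2-SVP in the gas phase, in electronic energy, above the separated molecules. Beside it stands a -31.9 kcal/mol reaction energy at ωB97M-V/def2-TZVP//B3LYP-D3(BJ)/def2-SVP in the gas phase, in electronic energy, between the separate, relaxed molecules of the two sides. In electronic energy in the gas phase, the change from B3LYP-D3(BJ)/def2-SVP to ωB97M-V/def2-TZVP//B3LYP-D3(BJ)/def2-SVP raises the barrier, counted from the separated molecules, by 6.1 kcal/mol.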